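`[H]/N=[N:4]/[N:1]=[C:8](/N)[CH:2](C)C`

Let us draw the ring in which everything happens. It has four atoms: C2, C8, N1 and N4. In the reactant `[H]/N=[N:4]/[N:1]=[C:8](/N)[CH:2](C)C` three of its sides are already bonds. C2, the isopropyl carbon, is joined to C8; C8 is doubly bonded to N1 and carries the amino group; N1 is singly bonded to N4, and N4 is doubly bonded to the terminal nitrogen with its hydrogen. The fourth side, from C2 to N4, is open.

Now the product, `C[CH:2](C)[N:4]([NH-])[N+:1]#[C:8]N`. The isopropyl group has left C8 and sits on N4. So C2-C8 breaks and C2-N4 forms, and the isopropyl carbon walks across the ring from one corner to the opposite one. As drawn, the terminal nitrogen now bears a negative formal charge and N1 a positive one, while the amino group stays on C8.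

We write our questions on the board. Do the two bonds at C2 change in one motion or one after the other? Where on the path does the transition state lie? How high is the barrier for such a four-membered shift?

Two conventions, so that we all speak of the same things. On the bonds, by bond order is meant the Wiberg bond order in the IAO basis. On the energies, what follows is electronic energy at B3LYP-D3(BJ)/def2-SVP in the gas phase wherever nothing else is named, with each barrier counted from the minimum at the reactant end of the path.

We start at the reactant end and look at C2 and its two partners, the carbon it is attached to and the nitrogen it is heading for. The calculation finds that at 3% of the stretch of the path in which the bonds change the electronic energy at B3LYP-D3(BJ)/def2-SVP in the gas phase is 33.8 kcal/mol above the minimum at the reactant end of the path, with C2-N4 at 2.45 Å (bond order 0.04), C2-C8 at 1.78 Å (0.89).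

From here the thing to watch is the pair of distances at C2, one to C8 and one to N4, and the bond orders that go with them. What does the sequence look like? The calculation finds that along the path C2-C8 changes before C2-N4. For each bond there is a marker on the path: C2-C8 is half changed at 41% of the stretch of the path in which the bonds change, and C2-N4 is half changed at 63% of that stretch.

Where is the top of the hill between those markers? In the calculation the transition state comes at 52% of that stretch.

And its height? The path itself shows a barrier of 78.4 kcal/mol in electronic energy above the minimum at the reactant end of the path at B3LYP-D3(BJ)/def2-SVP in the gas phase. On the same geometries the second method yields a barrier of 85.9 kcal/mol in electronic energy above the minimum at the reactant end of the path at ωB97M-V/def2-TZVP//B3LYP-D3(BJ)/def2-SVP in the gas phase.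

Then we go over to the product side and again look at C2, now asking what remains of its tie to C8 and what it has made with N4. Near the end of the stretch, at 98% of the stretch of the path in which the bonds change the electronic energy at B3LYP-D3(BJ)/def2-SVP in the gas phase is 58.1 kcal/mol above the minimum at the reactant end of the path, with C2-N4 at 1.66 Å (bond order 0.79), C2-C8 at 2.55 Å (0.04).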